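What barrier and what transition state belong to the step `COC(OC)[C@:5]12[CH:10]=[CH:8][C@H:1]([CH:9]=[CH:2]1)[CH2:4][CH2:7]2>>COC(OC)[c:5]1[cH:10][cH:8][cH:1][cH:9][cH:2]1.[CH2:4]=[CH2:7]`?

The forecaster saw the structures, the bonds that change, the level and the medium, and the numbers of the calculation stayed hidden from it. As drawn, from left to right, this step is a retro-Diels-Alder loss of an alkene from a bicyclooctadiene to an arene. In the reactant, C5 and C1 are the bridgeheads, and three bridges join them: C10 and C8, C2 and C9, and C4 and C7. The first two bridges each hold a double bond, and the third is saturated. C5 carries the dimethoxymethyl group, while C1 carries hydrogen. Two bonds break, C5-C7 and C1-C4. C4-C7 rises to a double bond and leaves as `C=C`, while the six ring carbons end up in `COC(OC)c1ccccc1`.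

The forecaster reasoned that forming the arene would provide a large driving force. An early transition state should come from that, with both breaking bonds stretching only moderately before the stabilisation of the new ring took over. The forecaster argued that two carbon-carbon single bonds would have to weaken at once before that gain arrived, and that this should set the height of the barrier. The forecaster mistakenly thought that the oxygen lone pairs of the dimethoxymethyl group should stabilise partial radical or cationic character at C5, though the saturated acetal carbon cuts them off from conjugation with C5. It expected C5-C7 to stretch further than C1-C4 at the transition state, with the geometry staying close to symmetric.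

Energies come first, under one convention: energies are given in electronic energy at ωB97M-V/def2-TZVP//B3LYP-D3(BJ)/def2-SVP in the gas phase, unless something else is named, and a barrier is counted from the reactant at its lowest located minimum. The overall step comes to a reaction energy of 0.9 kcal/mol in electronic energy between the separate, relaxed molecules of the two sides at ωB97M-V/def2-TZVP//B3LYP-D3(BJ)/def2-SVP in the gas phase. In electronic energy at this level, the step is less favourable than the forecast of a large driving force implied. For the climb to the saddle point, the calculation gives a barrier of 34.8 kcal/mol in electronic energy above the reactant at its lowest located minimum at ωB97M-V/def2-TZVP//B3LYP-D3(BJ)/def2-SVP in the gas phase. The blind forecast of 36.0 kcal/mol for the barrier in electronic energy above the reactant at its lowest located minimum at ωB97M-V/def2-TZVP//B3LYP-D3(BJ)/def2-SVP in the gas phase was 1.2 kcal/mol too high, which counts as a hit.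

The breaking bonds are next. At the bridgehead with the dimethoxymethyl group, the optimised structures have C5-C7 at 1.58 Å at the reactant end of the path and C5-C7 at 2.11 Å at the transition state. The forecast of 2.28 Å for C5-C7 was 0.17 Å too long. At the bridgehead with hydrogen, the path runs from C1-C4 at 1.57 Å at the reactant end of the path to C1-C4 at 2.09 Å at the transition state. The forecast of 2.20 Å for C1-C4 was 0.11 Å too long, which counts as a hit.

The electrons are the remaining question. By bond order is meant the Wiberg bond order in the IAO basis, by charge the IAO charge, at B3LYP-D3(BJ)/def2-SVP. Around C5, the ring bonds show a C5-C10 bond order of 1.18 at the transition state and a C5-C2 bond order of 1.18. Around C1, the ring bonds show a C8-C1 bond order of 1.20 and a C1-C9 bond order of 1.20. The two drawn double bonds of the ring show a C10-C8 bond order of 1.67 and a C9-C2 bond order of 1.68. The departing bridge shows a C4-C7 bond order of 1.42. The breaking bonds themselves stand at a C5-C7 bond order of 0.47 and a C1-C4 bond order of 0.49.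

What does the path look like as a whole? The path runs in one stage, and along the path C5-C7 and C1-C4 change together. The computed saddle point has a synchronicity of 0.99 at the transition state. On the progress of the breaking bonds, C5-C7 stands at 50% of its change in bond order at the transition state, and C1-C4 stands at 49% of its change in bond order. At the transition state, C5-C7 and C1-C4 are about equally far along. The two breaking bonds have made 50% of their change in bond order on average at the transition state. The blind forecast that the transition state would be early does not hold: the saddle point is central.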